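`OC[C@@H](C(=O)N)NC(=O)CCC[C:8]#[CH:6].c1c(ccc(c1)F)C[N:3]=[N+:5]=[N-:4]`

The bonds to make are C6-N3 and C8-N4, as drawn in `OC[C@@H](C(=O)N)NC(=O)CCC[C:8]#[CH:6].c1c(ccc(c1)F)C[N:3]=[N+:5]=[N-:4]>>c1cc(C[n:3]2[cH:6][c:8]([n:4][n:5]2)CCCC(N[C@H](C(=O)N)CO)=O)ccc1F`. Nothing has to break outright. Others need watching all the same: C6-C8, drawn as a triple bond in the substrate, and N3-N5 and N5-N4, drawn as double bonds in the fluorobenzyl azide. In the product all of these are bonds of the ring.

This is a cycloaddition of an azide to a terminal alkyne that gives the 1,4-triazole.

Next, look at what sits on the reacting atoms, since that is what a chemist checks before anything else. C6 is the terminal alkyne carbon and carries only its hydrogen. C8 carries a chain of three methylene groups, which runs on to the carbonyl of the amide and the rest of the substrate. N3 carries the benzylic methylene group, and the fluorine sits para on the benzene ring beyond it. N5 is the middle nitrogen of the azide, drawn with the formal positive charge. N4 is the terminal nitrogen, drawn with the formal negative charge. In the product, C6 keeps its hydrogen and C8 keeps its chain. The product has a five-membered ring.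

That leaves plain questions. At the saddle point, how close are the new partners on each side, and is one gap wider than the other? How much bonding do the old multiple bonds keep there? Which molecule hands over charge? How high is the barrier, and where does the step finish?

For what follows, GFN2-xTB provided both the charges and the Wiberg bond orders. The source of both energies and geometries is a neural network potential, OrbMol v2. The potential was fitted to ωB97M-V/def2-TZVPD. A small network trained on related steps at the potential's target DFT level corrected geometries and energies alike.

The gaps come first. C8-N4 at the transition state, 2.17 Å, is longer than C6-N3, 2.13 Å.

How much bond is there across those gaps? The new bonds show C6-N3 with a bond order of 0.26 at the transition state and C8-N4 with a bond order of 0.26.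

And the bonds the partners bring with them? Here the structure has C6-C8 with a bond order of 2.58, N3-N5 with a bond order of 1.45 and N5-N4 with a bond order of 2.10.

Which partner gives electrons at this geometry? The substrate has given up electron density at the saddle point, and the fluorobenzyl azide has taken up electron density at the transition state.

Now the energy, which is the number a synthetic chemist wants most.

Here the zero is the two partners' complex, with gas-phase electronic energy.

How high is the step? The calculation comes out with a barrier of 26.5 kcal/mol. The start is one located arrangement of the partners, in one conformer, which need not be the lowest.

Where does it finish? On the far side stands the triazole ring, and its new bonds have C6-N3 measuring 1.35 Å at the product end of the path and a C8-N4 distance of 1.36 Å in the path's last minimum.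

For the step as a whole, the computation gives a reaction energy of -68.6 kcal/mol between the minima at either end.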